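For the step `O=C[C:8]([CH:2]=[CH2:5])=[CH2:6].c1ccc([CH:7]=[S:3])cc1>>O=C[C:8]1=[CH:2][CH2:5][S:3][C@@H:7](c2ccccc2)[CH2:6]1`, what barrier does each level of theory give, and how far does each barrier lie from the value at the level where the structures were optimised?

Two bonds have to be made, C6-C7 and C5-S3, and the drawing shows none that has to be broken outright. C7-S3 drops to a single bond, C6-C8 and C2-C5 each drop to a single bond, and C8-C2 rises to a double bond. The product holds a six-membered ring of C8, C2, C5, S3, C7 and C6, with the phenyl group on C7 and the aldehyde group on C8. As drawn, from left to right, this step is a hetero-Diels-Alder reaction of a diene with a thiocarbonyl compound. At the saddle point the reacting atoms form a ring of six atoms, and its shape is exo, with the phenyl group as the reference.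

The saddle point and the minima on both sides were optimised at B3LYP-D3(BJ)/def2-SVP, and every other level is a single point on those geometries. How high does the saddle point stand at each level? The setting, unless another is named: electronic energy, B3LYP-D3(BJ)/def2-SVP, the gas phase, with a barrier measured from the separated molecules. The optimisation itself leaves a 2.7 kcal/mol barrier in electronic energy above the separated molecules at B3LYP-D3(BJ)/def2-SVP in the gas phase. The first single point gives a 12.8 kcal/mol barrier in electronic energy above the separated molecules at B3LYP/def2-SVP//B3LYP-D3(BJ)/def2-SVP in the gas phase. The next single point gives a 0.7 kcal/mol barrier in electronic energy above the separated molecules at PBE0-D3(BJ)/def2-SVP//B3LYP-D3(BJ)/def2-SVP in the gas phase and a 5.4 kcal/mol barrier in electronic energy above the complex of the two partners at PBE0-D3(BJ)/def2-SVP//B3LYP-D3(BJ)/def2-SVP in the gas phase. Keep basis-set superposition in mind: with a double-zeta basis, partners that sit close use each other's basis functions, so the complex and the saddle point both come out a few kcal/mol too low relative to the separated molecules.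

Two levels remain. One of them yields a 6.2 kcal/mol barrier in electronic energy above the separated molecules at M06-2X/6-311+G(d,p)//B3LYP-D3(BJ)/def2-SVP in the gas phase. The last single point returns a 9.5 kcal/mol barrier in electronic energy above the separated molecules at ωB97X-D/def2-TZVP//B3LYP-D3(BJ)/def2-SVP in the gas phase.

Now the reaction energies. For the step as a whole, the optimised structures carry a reaction energy of -39.7 kcal/mol in electronic energy between the separate, relaxed molecules of the two sides at B3LYP-D3(BJ)/def2-SVP in the gas phase. The single points taken in the same order give a reaction energy of -31.5 kcal/mol in electronic energy between the separate, relaxed molecules of the two sides at B3LYP/def2-SVP//B3LYP-D3(BJ)/def2-SVP in the gas phase and a reaction energy of -49.6 kcal/mol in electronic energy between the separate, relaxed molecules of the two sides at PBE0-D3(BJ)/def2-SVP//B3LYP-D3(BJ)/def2-SVP in the gas phase. The remaining two give a reaction energy of -43.0 kcal/mol in electronic energy between the separate, relaxed molecules of the two sides at M06-2X/6-311+G(d,p)//B3LYP-D3(BJ)/def2-SVP in the gas phase and a reaction energy of -42.8 kcal/mol in electronic energy between the separate, relaxed molecules of the two sides at ωB97X-D/def2-TZVP//B3LYP-D3(BJ)/def2-SVP in the gas phase.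

How far does each barrier lie from the one at the geometry's own level, with the levels taken in the same order? The first comparison concerns the dispersion term. At B3LYP-D3(BJ)/def2-SVP, in electronic energy, the D3(BJ) dispersion term lowers the barrier, counted from the separated molecules, by 10.1 kcal/mol. The next comparison keeps the same basis set. With B3LYP-D3(BJ)/def2-SVP as the reference, PBE0-D3(BJ)/def2-SVP//B3LYP-D3(BJ)/def2-SVP gives a barrier, counted from the separated molecules, that is 2.0 kcal/mol lower, in electronic energy in the gas phase. The last two comparisons bring in other basis sets. With B3LYP-D3(BJ)/def2-SVP as the reference, M06-2X/6-311+G(d,p)//B3LYP-D3(BJ)/def2-SVP gives a barrier, counted from the separated molecules, that is 3.5 kcal/mol higher, in electronic energy in the gas phase. The final comparison closes the series. With B3LYP-D3(BJ)/def2-SVP as the reference, ωB97X-D/def2-TZVP//B3LYP-D3(BJ)/def2-SVP gives a barrier, counted from the separated molecules, that is 6.8 kcal/mol higher, in electronic energy in the gas phase.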